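`O=[C:5]1[CH2:8]/[C:9](=C/c2ncco2)[O:3]1>>O=[C:5]=[O:3].C(c1ncco1)=[C:9]=[CH2:8]`

`O=[C:5]1[CH2:8]/[C:9](=C/c2ccoc2)[O:3]1>>O=[C:5]=[O:3].C(c1ccoc1)=[C:9]=[CH2:8]`

Each of the two reactions drawn here, read from left to right, is a loss of carbon dioxide from a 4-alkylidene beta-lactone to an allene.

The oxazol-2-yl member and the 3-furyl member share one core: a four-membered ring of C5, C8, C9 and O3. C5 is the lactone carbonyl carbon and carries the exocyclic oxygen, C8 is a methylene carbon, O3 is the ring oxygen, and C9 carries an exocyclic double bond to an unlabelled methine carbon. In both members, two ring bonds break, C8-C5 and O3-C9, and no new bond forms as drawn. C5-O3 rises to a double bond, and C8-C9 rises to a double bond. The ring separates into two molecules: C5, O3 and the exocyclic oxygen make up carbon dioxide, while C8, C9 and the methine carbon make up the allene, with C9 at its centre. The one group that is changed stands on the methine carbon, next to the reacting atom C9. In the oxazol-2-yl member, this group is a five-membered ring joined through the carbon between its nitrogen and its oxygen. In the 3-furyl member, it is a five-membered ring joined through a carbon with no heteroatom neighbour. Each group stays on the allene in the product.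

The energies at both levels rest on the geometries optimised at B3LYP-D3(BJ)/def2-SVP; the kind of energy and the medium stay the same throughout: electronic energy, in the gas phase; the two barriers have the same kind of zero: the reactant at its lowest located minimum; which barrier is the lower is said only for gaps over 1.0 kcal/mol.

For the oxazol-2-yl member the barrier at B3LYP-D3(BJ)/def2-SVP is 51.7 kcal/mol, for the 3-furyl member it is 47.2 kcal/mol: the 3-furyl member has the lower barrier, by 4.5 kcal/mol.

At B3LYP-D3(BJ)/def2-TZVP the calculation gives 48.4 kcal/mol for the oxazol-2-yl member and 44.1 kcal/mol for the 3-furyl member: the two lie 4.3 kcal/mol apart, and the 3-furyl member has the lower barrier.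

Set against B3LYP-D3(BJ)/def2-SVP, B3LYP-D3(BJ)/def2-TZVP moves the oxazol-2-yl member's barrier by -3.3 kcal/mol and the 3-furyl member's by -3.1 kcal/mol; the 3-furyl member's barrier less the oxazol-2-yl member's makes a gap of -4.5 kcal/mol before the change and of -4.3 kcal/mol after, a move of 0.2 kcal/mol.

Among 48 counted pairs that 48 reactions of the class form, a barrier's move has a median size of 3.6 kcal/mol, a gap's move one of 0.3 kcal/mol, and eight of ten gaps move by no more than 1.0 kcal/mol; counted over the 35 pairs whose gap is called at B3LYP-D3(BJ)/def2-SVP: the same order at B3LYP-D3(BJ)/def2-TZVP in 32, the other order in none, too close to call in 3; this pair is among those counted.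

When a further pair of the class is taken up, the gap at B3LYP-D3(BJ)/def2-SVP carries over to B3LYP-D3(BJ)/def2-TZVP as it is, within 1.0 kcal/mol in eight cases of ten; a barrier by itself moves by 3.6 kcal/mol in the median, at least twice as far as a gap (0.3 kcal/mol); these numbers are on the change of level alone, not on how true either level is.

The gap of this pair moves by 0.2 kcal/mol, which lies within the 1.0 kcal/mol that covers eight cases of ten; the order of the two holds, with the 3-furyl member the lower at B3LYP-D3(BJ)/def2-SVP as at B3LYP-D3(BJ)/def2-TZVP.

How often such an estimate holds was counted on some computed cases of the class; for further cases it may hold less often.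

The barriers are better taken from ωB97M-V/def2-TZVP, which on the same geometries gives 55.7 kcal/mol for the oxazol-2-yl member and 51.2 kcal/mol for the 3-furyl member.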